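The question is which bonds change in this step, between which atoms, and how large its barrier is. As drawn in `CCC(=O)c1cc[c:7]([O:8]/[C:4](C(F)(F)F)=[N:2]/C)cc1>>CCC(=O)c1cc[c:7]([N:2](C)[C:4](C(F)(F)F)=[O:8])cc1`, a trifluoromethyl group sits on C4, a methyl group sits on N2, and C7 is a carbon of a benzene ring that has a propanoyl group in the para position. As drawn, from left to right, this step is a Chapman rearrangement.

The reactant `CCC(=O)c1cc[c:7]([O:8]/[C:4](=[N:2]/C)C(F)(F)F)cc1` is a single molecule built as a chain of reacting atoms. C7 of the ring is joined to O8, and O8 is joined by a single bond to C4. C4 carries the trifluoromethyl group and a double bond to N2. N2 carries the methyl group and has no further substituent. O8 and N2 are thus both attached to C4, and that one carbon separates them, while C7 is bonded to O8 and has no bond to N2.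

The propanoyl group stands on the ring carbon para to C7 and is unchanged between the two sides, and its carbonyl group is a spectator in this step. The trifluoromethyl group stays on C4 and the methyl group stays on N2. No hydrogen changes its place, and no atom enters or leaves, so reactant and product are isomers.

Between the reactant and the product `CCC(=O)c1cc[c:7]([N:2](C)[C:4](=[O:8])C(F)(F)F)cc1`, four bonds change. C7-O8 breaks and C7-N2 forms, so the ring now stands on N2, which bears C7, C4 and the methyl group. O8-C4 rises to a double bond and C4-N2 drops to a single bond, so C4 bears a carbonyl oxygen, O8, beside N2 and the trifluoromethyl group, and the new function is an amide group.

B3LYP-D3(BJ)/def2-SVP for energies, geometries and harmonic frequencies alike, an ideal gas at 298.15 K and 1 atm; in this class one molecule passes through the saddle point, and barriers count from the reactant at its lowest located minimum. Added here are the changes in zero-point energy and thermal enthalpy and the entropy term, which is minus the temperature times the change in entropy. The barrier goes from 41.9 kcal/mol in electronic energy to 39.5 kcal/mol in free energy: by -2.4 kcal/mol. The entropy term alone comes to -0.6 kcal/mol: a single molecule keeps its translation and nearly all its rotation on the way to the saddle point. 127 reactions of the class are counted: their median correction is -1.0 kcal/mol, and four of five run from -1.7 kcal/mol to -0.5 kcal/mol; here it lies under that range. Taking 1.0 kcal/mol off the electronic barrier of each of these reactions gave the one in free energy to within 0.7 kcal/mol in at least four cases in five: the margin to keep. For this reaction the median correction gives 40.9 kcal/mol, the computed barrier 39.5 kcal/mol: a gap of 1.4 kcal/mol, outside the margin.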